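Let us start with what the two drawings show. In `CO[C:7]([CH:3]=[CH2:8])=[CH2:5]` the methoxy group sits on C7, an inner carbon of the four-carbon chain C8, C3, C7, C5. C8 and C5 are the two methylene ends, and C3 carries only a hydrogen. In `O=[N+]([O-])[CH:4]=[CH2:6]` the nitro group sits on C4, and C6 is the bare methylene end.

Now we read the product, `CO[C:7]1=[CH:3][CH2:8][CH2:6][C@H:4]([N+](=O)[O-])[CH2:5]1`. C8-C6 forms and C5-C4 forms, two new bonds. C3-C7 rises to a double bond. C8-C3 drops to a single bond, C7-C5 drops to a single bond, and C6-C4 drops to a single bond. In the product the nitro-bearing C4 is joined to C5, the carbon next to the methoxy-bearing C7. At the saddle point the reacting atoms form a ring of six atoms, and the approach located is the endo one.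

The geometries, the saddle point's and those of the minima on both sides, come from B3LYP-D3(BJ)/def2-SVP; every other level we write on the board is a single point on those geometries. Here we need an energy, and we fix the convention: what follows is electronic energy at B3LYP-D3(BJ)/def2-SVP in the gas phase wherever nothing else is named, with each barrier counted from the separated molecules.

How high is the saddle point at the geometry's own level? We write down a barrier in electronic energy above the separated molecules at B3LYP-D3(BJ)/def2-SVP in the gas phase that comes to 8.0 kcal/mol. And where does the product lie? The same calculation yields a reaction energy of -51.3 kcal/mol in electronic energy between the separate, relaxed molecules of the two sides at B3LYP-D3(BJ)/def2-SVP in the gas phase.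

What does the number become with the dispersion term switched off? On the same geometries we find a barrier in electronic energy above the separated molecules at B3LYP/def2-SVP//B3LYP-D3(BJ)/def2-SVP in the gas phase that comes to 17.9 kcal/mol. Written as a difference, at B3LYP-D3(BJ)/def2-SVP, in electronic energy, the D3(BJ) dispersion term lowers the barrier, counted from the separated molecules, by 9.9 kcal/mol. For the reaction we note a reaction energy of -43.8 kcal/mol in electronic energy between the separate, relaxed molecules of the two sides at B3LYP/def2-SVP//B3LYP-D3(BJ)/def2-SVP in the gas phase.

Next we turn to the two levels with the triple-zeta basis set. What does each say about the same saddle point? The first of them has a barrier in electronic energy above the separated molecules at ωB97X-D/def2-TZVP//B3LYP-D3(BJ)/def2-SVP in the gas phase that comes to 17.4 kcal/mol. Against our starting level, going from B3LYP-D3(BJ)/def2-SVP to ωB97X-D/def2-TZVP//B3LYP-D3(BJ)/def2-SVP, in electronic energy in the gas phase, raises the barrier, counted from the separated molecules, by 9.4 kcal/mol. Beside it stands a reaction energy of -50.8 kcal/mol in electronic energy between the separate, relaxed molecules of the two sides at ωB97X-D/def2-TZVP//B3LYP-D3(BJ)/def2-SVP in the gas phase.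

For the other one, the board receives a barrier in electronic energy above the separated molecules at ωB97M-V/def2-TZVP//B3LYP-D3(BJ)/def2-SVP in the gas phase that comes to 16.7 kcal/mol. Its product side comes with a reaction energy of -51.1 kcal/mol in electronic energy between the separate, relaxed molecules of the two sides at ωB97M-V/def2-TZVP//B3LYP-D3(BJ)/def2-SVP in the gas phase. As for the shift, going from B3LYP-D3(BJ)/def2-SVP to ωB97M-V/def2-TZVP//B3LYP-D3(BJ)/def2-SVP, in electronic energy in the gas phase, raises the barrier, counted from the separated molecules, by 8.6 kcal/mol.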